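Notes to self on this step. As drawn: `FC(F)(F)[N+:3](=[O:5])[O-:8].CC(=O)[C:6]#[CH:2]>>CC(=O)[C:6]1=[CH:2][O:5][N:3](C(F)(F)F)[O:8]1`. On the nitro side, N3 carries the trifluoromethyl group and the two oxygens O5 and O8, with a formal positive charge on N3 and a formal negative charge on O8. On the alkyne side, C6 carries the acetyl group and C2 carries a hydrogen.

The step drawn here, read from left to right, is a 1,3-dipolar cycloaddition of a nitro compound to an alkyne.

Reading the two sides against each other, two bonds form, O5-C2 and O8-C6. O5-N3 drops to a single bond, and C2-C6 is triple on the left and double on the right. The product holds a five-membered ring of C2, C6, O8, N3 and O5. At the saddle point, the reacting atoms form a ring of five atoms.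

The saddle point and the minima on both sides were optimised at B3LYP-D3(BJ)/def2-SVP, and every other level here is a single point on those geometries. Open questions: how high is the barrier at each level, what is the reaction energy at each, and how far does each barrier sit from the number at the level of the geometries?

For the energies, what follows is electronic energy at B3LYP-D3(BJ)/def2-SVP in the gas phase wherever nothing else is named, with each barrier counted from the separated molecules. To begin, the saddle point stands at a 17.8 kcal/mol barrier in electronic energy above the separated molecules at B3LYP-D3(BJ)/def2-SVP in the gas phase. The first single point gives a 22.1 kcal/mol barrier in electronic energy above the separated molecules at B3LYP-D3(BJ)/def2-TZVP//B3LYP-D3(BJ)/def2-SVP in the gas phase. Next comes a 19.2 kcal/mol barrier in electronic energy above the separated molecules at M06-2X/6-31G(d)//B3LYP-D3(BJ)/def2-SVP in the gas phase. The third single point has a 23.8 kcal/mol barrier in electronic energy above the separated molecules at ωB97M-V/def2-TZVP//B3LYP-D3(BJ)/def2-SVP in the gas phase. The fourth has a 24.7 kcal/mol barrier in electronic energy above the separated molecules at ωB97X-D/6-311+G(d,p)//B3LYP-D3(BJ)/def2-SVP in the gas phase.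

Now the product side, taken against the two reactants. The starting entry is a -34.2 kcal/mol reaction energy in electronic energy between the separate, relaxed molecules of the two sides at B3LYP-D3(BJ)/def2-SVP in the gas phase. The single points, in the same sequence, begin with a -28.5 kcal/mol reaction energy in electronic energy between the separate, relaxed molecules of the two sides at B3LYP-D3(BJ)/def2-TZVP//B3LYP-D3(BJ)/def2-SVP in the gas phase. Then comes a -43.9 kcal/mol reaction energy in electronic energy between the separate, relaxed molecules of the two sides at M06-2X/6-31G(d)//B3LYP-D3(BJ)/def2-SVP in the gas phase. After that, the calculation has a -35.6 kcal/mol reaction energy in electronic energy between the separate, relaxed molecules of the two sides at ωB97M-V/def2-TZVP//B3LYP-D3(BJ)/def2-SVP in the gas phase. The last entry is a -31.7 kcal/mol reaction energy in electronic energy between the separate, relaxed molecules of the two sides at ωB97X-D/6-311+G(d,p)//B3LYP-D3(BJ)/def2-SVP in the gas phase.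

Back to the saddle point, for the shifts in the same sequence. Going from B3LYP-D3(BJ)/def2-SVP to B3LYP-D3(BJ)/def2-TZVP//B3LYP-D3(BJ)/def2-SVP, in electronic energy in the gas phase, raises the barrier, counted from the separated molecules, by 4.3 kcal/mol. Next, going from B3LYP-D3(BJ)/def2-SVP to M06-2X/6-31G(d)//B3LYP-D3(BJ)/def2-SVP, in electronic energy in the gas phase, raises the barrier, counted from the separated molecules, by 1.4 kcal/mol. For the third single point, going from B3LYP-D3(BJ)/def2-SVP to ωB97M-V/def2-TZVP//B3LYP-D3(BJ)/def2-SVP, in electronic energy in the gas phase, raises the barrier, counted from the separated molecules, by 6.0 kcal/mol. And for the fourth, going from B3LYP-D3(BJ)/def2-SVP to ωB97X-D/6-311+G(d,p)//B3LYP-D3(BJ)/def2-SVP, in electronic energy in the gas phase, raises the barrier, counted from the separated molecules, by 6.9 kcal/mol.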